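We start by writing the step out on the board: `Clc1ccc([N:3]=[N+:5]=[N-:2])cc1.CC(=O)N[C:9](C)=[CH2:7]>>CC(=O)N[C@@:9]1(C)[N:2]=[N:5][N:3](c2ccc(Cl)cc2)[CH2:7]1`. Two bonds have to form, N3-C7 and N2-C9, and nothing is drawn as breaking outright. C7-C9 drops to a single bond, and N3-N5 drops to a single bond. C7 is the methylene end of the alkene, C9 carries the methyl group and the amide nitrogen, and N3 carries the chlorophenyl ring. The new ring in the product has five atoms: N3, N5, N2, C9 and C7.

The step drawn here, read from left to right, is a 1,3-dipolar cycloaddition of an azide to an alkene.

So what do we write down when a colleague asks for the barrier of this step? How high is the saddle point over the complex of the two partners, and what happens to that number as we move from one kind of energy to the next?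

We need a convention for our bare number. What follows is electronic energy at ωB97M-V/def2-TZVP on geometries from B3LYP-D3(BJ)/def2-SVP in the gas phase, with each barrier counted from the complex of the two partners, wherever nothing else is named. The calculation gives a barrier of 27.1 kcal/mol above the complex of the two partners, in electronic energy at ωB97M-V/def2-TZVP//B3LYP-D3(BJ)/def2-SVP in the gas phase.

Now we walk along the kinds of energy. Zero-point energy is the vibrational energy that every molecule keeps even in its lowest quantum state. With that term in place, we write a barrier of 27.1 kcal/mol above the complex of the two partners, in electronic energy with zero-point energy at ωB97M-V/def2-TZVP//B3LYP-D3(BJ)/def2-SVP in the gas phase. As a shift, at B3LYP-D3(BJ)/def2-SVP in the gas phase, electronic energy with zero-point energy in place of electronic energy moves the barrier, counted from the complex of the two partners, by 0.0 kcal/mol: the two values count as about the same.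

Enthalpy is our next stop, and here the board shows a barrier of 26.1 kcal/mol above the complex of the two partners, in enthalpy at ωB97M-V/def2-TZVP//B3LYP-D3(BJ)/def2-SVP in the gas phase. Seen as a shift, at B3LYP-D3(BJ)/def2-SVP in the gas phase, enthalpy in place of electronic energy moves the barrier, counted from the complex of the two partners, by 1.0 kcal/mol: the two values count as about the same.

Then we turn to free energy, where the harmonic treatment gives a barrier of 30.0 kcal/mol above the complex of the two partners, in free energy (harmonic, 1 atm) at ωB97M-V/def2-TZVP//B3LYP-D3(BJ)/def2-SVP in the gas phase. The matching shift reads differently: at B3LYP-D3(BJ)/def2-SVP in the gas phase, free energy (harmonic, 1 atm) in place of electronic energy raises the barrier, counted from the complex of the two partners, by 2.9 kcal/mol.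

What do the low modes do? Treated after Grimme, they put the step at a barrier of 28.9 kcal/mol above the complex of the two partners, in free energy (low modes after Grimme, 1 atm) at ωB97M-V/def2-TZVP//B3LYP-D3(BJ)/def2-SVP in the gas phase. Alongside it we note the shift: at B3LYP-D3(BJ)/def2-SVP in the gas phase, free energy (low modes after Grimme, 1 atm) in place of electronic energy raises the barrier, counted from the complex of the two partners, by 1.8 kcal/mol.

That leaves the standard state. With the harmonic treatment, our entry becomes a barrier of 30.0 kcal/mol above the complex of the two partners, in free energy (harmonic, 1 M) at ωB97M-V/def2-TZVP//B3LYP-D3(BJ)/def2-SVP in the gas phase. With the low modes after Grimme, we write a barrier of 28.9 kcal/mol above the complex of the two partners, in free energy (low modes after Grimme, 1 M) at ωB97M-V/def2-TZVP//B3LYP-D3(BJ)/def2-SVP in the gas phase.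

Where does the step lead?

The path ends with a -25.0 kcal/mol reaction energy between the minima at the two ends of the path, in electronic energy at ωB97M-V/def2-TZVP//B3LYP-D3(BJ)/def2-SVP in the gas phase.

The geometry calculation gives a -18.1 kcal/mol reaction energy between the minima at the two ends of the path, in electronic energy at B3LYP-D3(BJ)/def2-SVP in the gas phase.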